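Which bonds have to be made and broken, atom by atom, across `C[Si](C)(C)C[C-:3]([N+:6]#[C:1]C)[C:7](C)=[O:8]>>C[Si](C)(C)C[c:3]1[n:6][c:1](C)[o:8][c:7]1C`?

As drawn, from left to right, this step is a ring closure of a C-acyl nitrile ylide to an oxazole.

One bond is new on the product side: C1-O8, a single bond from the carbon of the nitrile end to the carbonyl oxygen. No pair of labelled atoms that is bonded on the left stands apart on the right. The changes in the remaining bonds are changes of drawn multiplicity.

Which multiple bonds change, then? C7-O8 drops to a single bond. C1-N6 is a triple bond on the left and a double bond on the right, once the ring is written with localised bonds. In that same writing, C3-C7 rises to a double bond.

What is the molecule on the left? It is an open-chain ylide with formal charges on neighbouring atoms: plus on N6 and minus on C3. O8 is its carbonyl oxygen and C7 the carbon of that carbonyl group.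

What is the molecule on the right? It is a neutral oxazole, a five-membered ring that runs O8, C1, N6, C3, C7 and back to O8, with no formal charge on any atom.

What sits at the reacting atoms? C1 carries a methyl group, and so does C7. C3 carries a trimethylsilylmethyl group.

The geometries, the harmonic frequencies and the energies all come from one level, B3LYP-D3(BJ)/def2-SVP in the gas phase; throughout this class one molecule becomes another; each reaction energy is the difference between the reactant and the product, each at its lowest located minimum: what the product side has, less what the reactant side has. This step's reaction energy: -41.6 kcal/mol in electronic energy, -39.3 kcal/mol with zero-point energy; the correction is +2.3 kcal/mol. Every vibration keeps some energy even at absolute zero, its zero-point energy, and the correction is the change of that energy; the number of molecules stays the same, so no free motion is traded for vibration: the correction comes from vibrations that have grown stiffer or softer. Class aside, over 17,607 computed steps in which one molecule becomes another, none larger than 26 non-hydrogen atoms, the corrections have their median at 0.0 kcal/mol; -0.9 kcal/mol to +1.9 kcal/mol holds four in five; for any such step of a class not counted here the rule by the count of molecules lets the electronic reaction energy stand as the estimate; margin 1.9 kcal/mol. In this class by itself 54 steps are counted: a median correction of +2.2 kcal/mol, with four in five from +1.8 kcal/mol to +2.5 kcal/mol; the step told here stands inside that range. On a further step of the class the estimate of the reaction energy with zero-point energy is its electronic reaction energy plus 2.2 kcal/mol, with a margin of 0.4 kcal/mol, that range's farthest reach from its median, which covers at least four in five of the counted steps; such a margin covers the correction alone and says nothing of how accurate either reaction energy is. Worked on this step, the rule by the count of molecules keeps -41.6 kcal/mol; the calculation has -39.3 kcal/mol; the two lie 2.3 kcal/mol apart, outside the count's margin of 1.9 kcal/mol. By the class's median, -41.6 kcal/mol plus 2.2 kcal/mol, the estimate for this step is -39.4 kcal/mol: a gap of 0.1 kcal/mol to the computed -39.3 kcal/mol, inside the class's margin of 0.4 kcal/mol; on this step the class's rule is the closer of the two. B3LYP-D3(BJ)/def2-SVP puts this step's electronic reaction energy too high: on the same geometries ωB97M-V/def2-TZVP gives -50.4 kcal/mol.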